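`COC(=O)O[C:8]1=[CH:3][C@H:1](C)[N:9]=[N:6][CH2:7]1`

The bonds to be broken are C1-N9 and C7-N6, and those that change their order are C1-C3, C8-C7, C3-C8 and N6-N9, in the reaction `COC(=O)O[C:8]1=[CH:3][C@H:1](C)[N:9]=[N:6][CH2:7]1>>COC(=O)O[C:8](/[CH:3]=[CH:1]/C)=[CH2:7].[N:9]#[N:6]`. The step drawn here, read from left to right, is a retro-Diels-Alder loss of dinitrogen from a 3,6-dihydropyridazine to a diene. The reactant, `COC(=O)O[C:8]1=[CH:3][C@H:1](C)[N:9]=[N:6][CH2:7]1`, is a six-membered ring of C8, C3, C1, N9, N6 and C7, with two double bonds as drawn: C3-C8 between two carbon atoms and N6-N9 between the two adjacent nitrogen atoms. N9 is bonded to C1 and N6 to C7, and C1-C3 and C8-C7 are drawn as single bonds. C1 is a stereocentre bearing one hydrogen and a methyl group. C3 bears one hydrogen, and C7 is a methylene carbon with two hydrogens. C8 bears no hydrogen; its substituent is a methyl carbonate group, attached through an oxygen atom, whose carbonyl carbon also carries a methoxy group. Neither nitrogen bears a substituent. No bond forms between atoms that are unconnected in the reactant. With C1-N9 and C7-N6 broken, the ring is open and N6 and N9 leave as dinitrogen, `[N:9]#[N:6]`, in which N6-N9 rises to a triple bond. In the open-chain diene `[CH2:7]=[C:8](/[CH:3]=[CH:1]/C)OC(=O)OC`, C1-C3 rises to a double bond, C8-C7 rises to a double bond and C3-C8 drops to a single bond. C7 is now a terminal methylene end, and C1 keeps its methyl group and one hydrogen on a double bond drawn as the E isomer. The methyl carbonate group stays on C8. Electronic energies in the gas phase, barriers from the reactant at its lowest located minimum; both levels on geometries from B3LYP-D3(BJ)/def2-SVP. Between B3LYP/def2-SVP and B3LYP-D3(BJ)/def2-SVP this step's barrier moves by +0.2 kcal/mol: from 8.9 kcal/mol to 9.1 kcal/mol. Eight of ten of the 326 steps of its class computed alike show a move between -0.8 kcal/mol and +0.4 kcal/mol, with a median of -0.2 kcal/mol: this step lies inside that span. The class's median move, -0.2 kcal/mol, is small: what counts on a next step of this class computed alike is the allowance: the barrier at B3LYP/def2-SVP with the median added came within 0.6 kcal/mol of the barrier at B3LYP-D3(BJ)/def2-SVP in eight of ten or more of these steps. On this step itself 8.9 kcal/mol with the median added gives 8.7 kcal/mol, 0.4 kcal/mol from the 9.1 kcal/mol at B3LYP-D3(BJ)/def2-SVP: within that allowance.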